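The question is how far along its path the saddle point of this step lies: `CC(C)C/[CH:1]=[CH:5]/[CH2:3][SiH2:4]C>>CC(C)C[C@H:1]([SiH2:4]C)[CH:5]=[CH2:3]`. The reactant, `C[SiH2:4][CH2:3]/[CH:5]=[CH:1]/CC(C)C`, carries its silyl group on C3. Si4 bears a methyl group and two hydrogens, and C3 is a methylene carbon joined to Si4 and to C5. C5 bears one hydrogen and stands in a double bond to C1, drawn trans. C1 bears one hydrogen and an isobutyl group, whose chain begins with a methylene carbon on C1 and runs on to a carbon with two methyl groups. Silicon is the one atom in the molecule other than carbon and hydrogen. The product, `[CH2:3]=[CH:5][C@H:1](CC(C)C)[SiH2:4]C`, is an isomer of the reactant. In it C1 bears Si4, the isobutyl group, C5 and one hydrogen: four different groups, so C1 is a stereocentre, drawn with one configuration. C5 bears one hydrogen, and C3 is now a terminal methylene carbon.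

The step drawn here, read from left to right, is a 1,3-silyl shift of an allylsilane.

Read across the arrow, the change lies in the three carbons C1, C5 and C3 and in Si4. The Si4-C1 bond forms. The Si4-C3 bond breaks. The C3-C5 bond rises to a double bond. The C5-C1 bond drops to a single bond. One bond to silicon is thus exchanged for another, and silicon passes from one end of the three-carbon unit to the other. C5 stands between the two end carbons on both sides of the arrow, and it keeps its one hydrogen. No hydrogen passes from one atom to another anywhere in the step: C3 keeps its two hydrogens and C1 keeps its one. The methyl group and the two hydrogens on Si4 travel with the silicon, and the isobutyl group stays on C1. Silicon starts on a carbon with one carbon neighbour and ends on a carbon with two carbon neighbours. The double bond starts between two carbons that each bear one hydrogen and ends at a terminal methylene carbon.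

At B3LYP-D3(BJ)/def2-SVP in the gas phase: electronic energies, counted from the minimum at the reactant end of the path; a bond's progress is the share made of its change in Wiberg bond order between the path's two ends. 49.6 kcal/mol up to the saddle point, +4.3 kcal/mol from end to end of the path. At the saddle point Si4-C1 measures 2.32 Å (bond order 0.27) and Si4-C3 measures 2.34 Å (bond order 0.26). The 181 steps of its class, computed alike, have a median of 51% for how far the two forming and breaking bonds have come at the saddle point, and eight of ten lie between 49% and 53%; here it is 52% on the mean: this step lies at the upper edge of that span, within a point of its end. These steps split at their median reaction energy, +4.2 kcal/mol: the less uphill half has its saddle points at a median of 51%, the other half at 53%: in this class the bonds have come less far at the saddle points of the less uphill steps; this step is of the more uphill half. Three classes, computed alike and ordered by their median reaction energies, each with that median and, behind it, the median of how far the bonds have come at its saddle points: 3,936 steps of the kind a Diels-Alder reaction: -35.1 kcal/mol, 35%; 206 steps of the kind a propargyl Claisen-type [3,3]-sigmatropic rearrangement to an allene: -23.6 kcal/mol, 39%; this step's own class, 181 steps: +4.2 kcal/mol, 51%. In 0 of every 100 steps of this step's class the bond that stands in Si4-C1's place is further along at the saddle point than the one in Si4-C3's, in 98 the other way round; in 2 the two are level or no call can be made; in this step Si4-C3 is the further along. In this step's class the bonds have come within 2 points of the class's median in eight of ten or more of the steps: so much to allow for on a next step of the class; less far the less uphill that next step is.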